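I start with the reaction as drawn: `CC(C)=[C:5]=[O:3].O=[C:4]=[CH:6]Br>>CC(C)=[C:5]1[O:3][C:4](=O)[C@H:6]1Br`. What sits on the reacting atoms? On the left stands `CC(C)=[C:5]=[O:3]`. C5 is double-bonded to O3, and its other double bond goes to a carbon that carries two methyl groups. Next to it stands `O=[C:4]=[CH:6]Br`. C4 is double-bonded to an oxygen and to C6, and C6 carries a bromine and a hydrogen. So each partner has one carbon with two double bonds: C5 in the one, C4 in the other. I keep those two atoms in view.

Now the right side. The product `CC(C)=[C:5]1[O:3][C:4](=O)[C@H:6]1Br` has a four-membered ring. I walk round it: C5, O3, C4, C6, and back to C5. C5 now has O3 and C6 as neighbours in the ring, and C4 has the same two neighbours. C5 still has its double bond to the carbon with the two methyl groups. C4 still has its double bond to the oxygen outside the ring. C6 still carries the bromine and the hydrogen.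

So I can list the changes. C6-C5 forms. C4-O3 forms. C6-C4 drops to a single bond. C5-O3 drops to a single bond. That is all the drawing demands of me, and I commit to that list.

The step drawn here, read from left to right, is a [2+2] cycloaddition of two ketenes to a 4-alkylidene beta-lactone (the diketene type).

What is open? I write it down. How high is the barrier? Where on the path does the transition state lie? Do C6-C5 and C4-O3 change together or one after the other? Does the path run in one go, or does it pause on the way? I need my conventions in place before any number. Barriers are counted from the complex of the two partners; unless something else is named they are given in electronic energy, in the gas phase, at B3LYP-D3(BJ)/def2-SVP. By bond order is meant the Wiberg bond order in the IAO basis, by charge the IAO charge.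

On the climb, my eyes go to the two atom pairs that must join, C6 with C5 and C4 with O3. 24% into the stretch of the path in which the bonds change, the electronic energy at B3LYP-D3(BJ)/def2-SVP in the gas phase stands at 23.5 kcal/mol above the complex of the two partners; C6-C5 is 2.10 Å long (bond order 0.28), C4-O3 is 2.22 Å long (0.13).

Next question: where is the saddle point? The transition state comes at 31% of the stretch of the path in which the bonds change. I read the same two atom pairs at that place. 31% into the stretch of the path in which the bonds change, the electronic energy at B3LYP-D3(BJ)/def2-SVP in the gas phase stands at 24.6 kcal/mol above the complex of the two partners; C6-C5 is 1.99 Å long (bond order 0.41), C4-O3 is 2.14 Å long (0.20). How does that place rank on the path? Judged by how far the bond changes have come, the transition state is early.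

How high is it? The calculation gives a barrier of 24.6 kcal/mol in electronic energy above the complex of the two partners at B3LYP-D3(BJ)/def2-SVP in the gas phase. Right beside it stands a barrier of 24.6 kcal/mol in electronic energy above the complex of the two partners at ωB97M-V/def2-TZVP//B3LYP-D3(BJ)/def2-SVP in the gas phase.

Now the order of events. Which of the two new bonds has come further at the saddle point? C6-C5 is further along than C4-O3 at the transition state. And over the whole stretch? Along the path C4-O3 lags behind C6-C5. I pin that down bond by bond. C6-C5 is half changed at 36% of the stretch of the path in which the bonds change. C4-O3 is half changed at 55% of that stretch. One question is left on the shape of the path: how many stages are there? The path runs in one stage.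

I go on to the closing part of the stretch and read the two atom pairs once again, now as members of the ring. 99% into the stretch of the path in which the bonds change, the electronic energy at B3LYP-D3(BJ)/def2-SVP in the gas phase stands at 14.0 kcal/mol below the complex of the two partners; C6-C5 is 1.54 Å long (bond order 0.97), C4-O3 is 1.40 Å long (0.95). The point at 99% of that stretch is not the path's end: its energy stands 15.7 kcal/mol above the minimum at the product end of the path. The calculation finds a reaction energy of -29.7 kcal/mol in electronic energy between the minima at the two ends of the path at B3LYP-D3(BJ)/def2-SVP in the gas phase.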